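How high is the barrier of the step `C[C@H:6]1[O:7][C:5](=O)[CH2:4][CH:2]=[C:1]1c1ccc(Br)cc1>>C/[CH:6]=[C:1](\c1ccc(Br)cc1)[CH:2]=[CH2:4].O=[C:5]=[O:7]`, and how far does that number differ from level to level on one set of structures?

Two bonds have to break, C4-C5 and C6-O7, and the ring of six atoms opens with them. The drawing joins no atoms that were apart. C4-C2 rises to a double bond, C1-C6 rises to a double bond and O7-C5 rises to a double bond, while C2-C1 drops to a single bond. The four carbons C6, C1, C2 and C4 end up as the chain of the diene, with the bromophenyl group on C1 and the methyl group on C6. C5 and O7 are the carbon and one oxygen of the carbon dioxide. The step drawn here, read from left to right, is a retro-hetero-Diels-Alder loss of carbon dioxide from a 3,6-dihydro-2-pyranone to a diene.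

Two questions are open from the structures alone. How high does the saddle point stand above the reactant, and what separates the two sides as relaxed molecules? Does either number stay put when the level of theory is exchanged?

The saddle point and the minima on both sides were optimised at B3LYP-D3(BJ)/def2-SVP, and every other level here is a single point on those structures. Energies are given in electronic energy at B3LYP-D3(BJ)/def2-SVP in the gas phase, unless something else is named, and a barrier is counted from the reactant at its lowest located minimum. For the optimised structures, the calculation gives a barrier of 37.2 kcal/mol in electronic energy above the reactant at its lowest located minimum at B3LYP-D3(BJ)/def2-SVP in the gas phase. The step also carries a reaction energy of 4.2 kcal/mol in electronic energy between the separate, relaxed molecules of the two sides at B3LYP-D3(BJ)/def2-SVP in the gas phase.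

Exchanging the basis set comes next, and the step then has a barrier of 36.4 kcal/mol in electronic energy above the reactant at its lowest located minimum at B3LYP-D3(BJ)/6-31G(d)//B3LYP-D3(BJ)/def2-SVP in the gas phase. Alongside it stands a reaction energy of 5.1 kcal/mol in electronic energy between the separate, relaxed molecules of the two sides at B3LYP-D3(BJ)/6-31G(d)//B3LYP-D3(BJ)/def2-SVP in the gas phase. Going from B3LYP-D3(BJ)/def2-SVP to B3LYP-D3(BJ)/6-31G(d)//B3LYP-D3(BJ)/def2-SVP, in electronic energy in the gas phase, moves the barrier, counted from the reactant at its lowest located minimum, by 0.8 kcal/mol, which counts as about the same.

Turning to a different functional on the same basis set, the saddle point has a barrier of 46.1 kcal/mol in electronic energy above the reactant at its lowest located minimum at M06-2X/6-31G(d)//B3LYP-D3(BJ)/def2-SVP in the gas phase. Beside it stands a reaction energy of 9.6 kcal/mol in electronic energy between the separate, relaxed molecules of the two sides at M06-2X/6-31G(d)//B3LYP-D3(BJ)/def2-SVP in the gas phase. Going from B3LYP-D3(BJ)/def2-SVP to M06-2X/6-31G(d)//B3LYP-D3(BJ)/def2-SVP, in electronic energy in the gas phase, raises the barrier, counted from the reactant at its lowest located minimum, by 8.9 kcal/mol.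

The last level differs in both functional and basis set, and there the step has a barrier of 42.5 kcal/mol in electronic energy above the reactant at its lowest located minimum at ωB97M-V/def2-TZVP//B3LYP-D3(BJ)/def2-SVP in the gas phase. With it comes a reaction energy of 3.6 kcal/mol in electronic energy between the separate, relaxed molecules of the two sides at ωB97M-V/def2-TZVP//B3LYP-D3(BJ)/def2-SVP in the gas phase. Going from B3LYP-D3(BJ)/def2-SVP to ωB97M-V/def2-TZVP//B3LYP-D3(BJ)/def2-SVP, in electronic energy in the gas phase, raises the barrier, counted from the reactant at its lowest located minimum, by 5.3 kcal/mol.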